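Picture what the forecaster had on the desk: the drawn structures, the list of bonds that change, and the question. It had no geometry, no energy and no bond order from any calculation. You are in the same position for the next few minutes, so look at the drawing with me.

The reaction is `[CH:6]#[N+:1][NH-:5].C[C:3]#[C:7]C=O>>C[c:3]1[nH:5][n:1][cH:6][c:7]1C=O`. To fix the names, partner A is `[CH:6]#[N+:1][NH-:5]`, which bears N1, N5 and C6, and partner B is `C[C:3]#[C:7]C=O`, which bears C3 and C7. What has to happen? C6-C7 forms and N5-C3 forms, and a five-membered ring with two neighbouring nitrogen atoms is what the product shows. The methyl group stands on C3 and the aldehyde group on C7.

How did the forecaster get from there to numbers? The forecaster reasoned that the aldehyde group polarizes the triple bond and that C3 would be its electrophilic end. It thought that N5 would be the nucleophilic end of its molecule. The forecaster concluded that N5-C3 should be the shorter of the two new contacts at the transition state and that C6-C7 should stay longer. For the barrier, the forecaster judged both molecules to be reactive and expected a low climb from the complex. As to the position of the saddle point, the forecaster argued that additions to alkynes would show long forming bonds and that the reaction would release much energy. The transition state was therefore expected to be early.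

Now to what the optimised saddle point looks like. Here the reacting atoms form a ring of five atoms. Where does the carbon-carbon contact stand? The geometry has a C6-C7 distance of 2.40 Å at the transition state, against a C6-C7 distance of 1.43 Å at the product end of the path. On this distance, the blind forecast of 2.45 Å for C6-C7 at the transition state was 0.05 Å too long, which counts as a hit. And the contact from nitrogen to carbon? In the same structure you find an N5-C3 distance of 2.25 Å, and the ring ends up with an N5-C3 distance of 1.35 Å at the product end of the path. The blind forecast of 2.15 Å for N5-C3 at the transition state was 0.10 Å too short, which counts as a hit.

Lengths are one way of asking how far a bond has come; bond orders are another. A word on the convention: bond orders are Wiberg bond orders in the IAO basis, at B3LYP-D3(BJ)/def2-SVP. Counted that way, C6-C7 has covered 15% of the way to its product bond order at the transition state, and N5-C3 has covered 19% of the way to its product bond order. You can also ask about the pair as a whole: on average the two forming bonds stand at 17% of their change in bond order. For the place of the saddle point on the path, then, the blind forecast that the transition state would be early holds: the saddle point is early.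

What remains is the height of the climb. Before any energy, note the convention: unless something else is named, an energy here is an electronic energy at ωB97M-V/def2-TZVP on geometries from B3LYP-D3(BJ)/def2-SVP in the gas phase, and a barrier is counted from the complex of the two partners. What does it cost to bend each molecule into shape? The calculation finds 10.9 kcal/mol of electronic energy to distort partner A into its transition-state shape at B3LYP-D3(BJ)/def2-SVP in the gas phase. For the other molecule it is 6.4 kcal/mol of electronic energy to distort partner B into its transition-state shape at B3LYP-D3(BJ)/def2-SVP in the gas phase. Set against these costs is an electronic interaction energy of -13.2 kcal/mol between the two distorted partners at the transition state at B3LYP-D3(BJ)/def2-SVP in the gas phase. From the other starting point you get a 4.0 kcal/mol barrier in electronic energy above the separated molecules at B3LYP-D3(BJ)/def2-SVP in the gas phase. How does the far end of the path compare with its start? The two minima give a reaction energy in electronic energy between the minima at the two ends of the path at ωB97M-V/def2-TZVP//B3LYP-D3(BJ)/def2-SVP in the gas phase that comes to -107.7 kcal/mol. And the climb itself comes out as a 13.7 kcal/mol barrier in electronic energy above the complex of the two partners at ωB97M-V/def2-TZVP//B3LYP-D3(BJ)/def2-SVP in the gas phase. Regarding that height, the blind forecast of 8.0 kcal/mol for the barrier in electronic energy above the complex of the two partners at ωB97M-V/def2-TZVP//B3LYP-D3(BJ)/def2-SVP in the gas phase was 5.7 kcal/mol too low.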